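A student asks: when the ring `C[C@@H]1C=C(F)CS1(=O)=O` opens and gives up sulfur dioxide, how high is the barrier to each alkene?

Let us begin with what the two paths share. Each starts from a five-membered ring of four carbons and one sulfur, with a methyl group on a ring carbon next to sulfur and a fluorine on a carbon of the ring double bond. The two drawn reactants, `C[C@@H]1C=C(F)CS1(=O)=O` and `C[C@H]1C=C(F)CS1(=O)=O`, are mirror images at the carbon that bears the methyl group, but the hand drawn is arbitrary, and either enantiomer can take either path. The labelled reaction on the E-alkene path is `C[C@@H:1]1[CH:6]=[C:9](F)[CH2:7][S:2]1(=O)=O>>C/[CH:1]=[CH:6]/[C:9](F)=[CH2:7].O=[S:2]=O`, and the Z-alkene path, `C[C@H:1]1[CH:6]=[C:9](F)[CH2:7][S:2]1(=O)=O>>C/[CH:1]=[CH:6]\[C:9](F)=[CH2:7].O=[S:2]=O`, carries the same labels.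

Read the bonds off those drawings. S2 is bonded to C1 and to C7. C1-S2 breaks and C7-S2 breaks on each path, and `O=S=O` leaves. The ring carbons C1, C6, C9 and C7 stay linked as a chain. C1-C6 rises to a double bond. C9-C7 rises to a double bond. C6-C9 drops to a single bond. Up to this point nothing separates the paths.

The fork lies in the name of the alkene at the end. On the E-alkene path the product is `[CH2:7]=[C:9](F)/[CH:6]=[CH:1]/C`, with the methyl group and C9 on opposite sides of C1-C6. On the Z-alkene path it is `C=C(F)/C=C\C`, with those two on one side.

That leaves three open questions. What does each transition state look like? How high is each barrier? Where do the two transition states differ?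

Take the transition states now. By bond order is meant the Wiberg bond order in the IAO basis, by charge the IAO charge, at B3LYP-D3(BJ)/def2-SVP. As to where each saddle point lies between ring and products, the transition state is central in both paths. Sulfur is the atom that loses both of its carbon partners, and its charge is worth reading on each path. The optimised structures carry a charge of 1.52 e on S2 at the E-alkene transition state and a charge of 1.50 e on S2 at the Z-alkene transition state.

Now for the height of the two saddle points. Energies are given in electronic energy at ωB97M-V/def2-TZVP//B3LYP-D3(BJ)/def2-SVP in the gas phase, unless something else is named, and a barrier is counted from the reactant at its lowest located minimum. Setting the two paths side by side, from the Z-alkene path to the E-alkene path the barrier in electronic energy above the reactant at its lowest located minimum at ωB97M-V/def2-TZVP//B3LYP-D3(BJ)/def2-SVP in the gas phase goes down by 5.0 kcal/mol, from 36.2 kcal/mol to 31.2 kcal/mol. With those two barriers in view, the E-alkene path is favoured over the Z-alkene path, of the paths computed.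

What sets the two transition states apart? Start with the saddle points themselves. Looking past the sulfur atom, the two paths are about the same in the mean share of their change in bond order that the two breaking bonds have made, the charge on C1, the charge on C7 and the synchronicity, all at the transition state. Then turn to the products, where the two alkenes differ in their arrangement about the new double bond and the sulfur dioxide is common to both. At the product end, the reaction energy in electronic energy between the separate, relaxed molecules of the two sides at ωB97M-V/def2-TZVP//B3LYP-D3(BJ)/def2-SVP in the gas phase on the E-alkene path, 13.1 kcal/mol, is lower than that on the Z-alkene path, 15.7 kcal/mol. Last, the geometries have energies of their own from the method that optimised them, and you can set these beside the two barriers you already have: the barrier in electronic energy above the reactant at its lowest located minimum at B3LYP-D3(BJ)/def2-SVP in the gas phase on the E-alkene path, 18.2 kcal/mol, is lower than that on the Z-alkene path, 21.6 kcal/mol.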